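In `C1CC1[C@H:5]1[N:1]=[CH:8][CH2:2]1>>C1CC1/[CH:5]=[N:1]/[CH:8]=[CH2:2]` a cyclopropyl group and one hydrogen stand on C5, the only ring atom that carries anything other than hydrogen. The step drawn here, read from left to right, is a four-electron ring opening of a 1-azetine.

What is the reactant? It is a four-membered ring of C5, N1, C8 and C2. N1 and C8 are joined by a double bond, and the ring nitrogen N1 carries no hydrogen. C8 carries one hydrogen and C2 carries two, and C2 closes the ring back to C5. C5 is the one stereocentre of the molecule. The three carbons of the cyclopropyl group form a second ring, joined to C5 through one of its carbons, and none of its bonds stands among those that change.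

Which bonds change? The single bond C2-C5 breaks, and this opens the four-membered ring. C8-N1 drops to a single bond. C2-C8 rises to a double bond. N1-C5 rises to a double bond. One bond breaks, three change their order, and no new bond joins two atoms that were apart in the reactant.

What is new in the product? It is an open chain with two double bonds, one between C5 and N1 and one between C8 and C2. C5 now bears the cyclopropyl group and one hydrogen and is a stereocentre no longer. As drawn, the cyclopropyl group and C8 lie on opposite sides of the new double bond at nitrogen. C2 is now a methylene end.

Electronic energies in the gas phase, barriers from the reactant at its lowest located minimum; both levels on geometries from B3LYP-D3(BJ)/def2-SVP. At B3LYP/def2-SVP this step's barrier is 29.4 kcal/mol, at B3LYP-D3(BJ)/def2-SVP 30.1 kcal/mol: a move by +0.7 kcal/mol. Eight of ten of the 328 steps of its class computed alike show a move between -1.3 kcal/mol and +0.3 kcal/mol, with a median of -0.3 kcal/mol: this step lies over the upper end of that span. Between B3LYP/def2-SVP and B3LYP-D3(BJ)/def2-SVP the class's median move is small, -0.3 kcal/mol: on a next step of this class computed alike it is the allowance that counts: 1.0 kcal/mol around the barrier at B3LYP/def2-SVP with the median added, as in eight of ten or more of these steps. Held against this step: the sum, 29.1 kcal/mol, lies 1.0 kcal/mol from the barrier at B3LYP-D3(BJ)/def2-SVP, 30.1 kcal/mol: inside the allowance.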